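`C[Se@:8](=[O:4])[C:5](C)(CC#N)[CH3:7]`

Look at the ring of five reacting atoms at the saddle point: Se8, O4, H7, C7 and C5. You can trace them in the reaction as drawn: `C[Se@:8](=[O:4])[C:5](C)(CC#N)[CH3:7]>>C[Se:8][OH:4].C[C:5](CC#N)=[CH2:7]`. As drawn, from left to right, this step is a selenoxide syn elimination. What does the reactant carry at these atoms? Se8 bears a methyl group, doubly bonded O4, and C5. C5 bears, beyond Se8, a methyl group, C7, and a methylene group carrying the cyano group. C7 is a methyl carbon, and H7 is one of its hydrogens. Which bonds change? The H7-C7 bond breaks, H7-O4 forms, and C5-Se8 breaks; Se8-O4 drops to a single bond, and C7-C5 rises to a double bond. What do you have at the end? Two molecules: in one, Se8 bears its methyl group and O4, which now bears the former H7; in the other, C7 is a methylene end on C5. The class here is one where one molecule passes through the saddle point; the barriers stand above the reactant at its lowest located minimum, and B3LYP-D3(BJ)/def2-SVP, gas phase, supplied energies, geometries and harmonic frequencies. A barrier with zero-point energy is the electronic barrier plus the change in the energy that vibrations retain at absolute zero. This step shows 17.2 kcal/mol as electronic barrier and 13.9 kcal/mol with zero-point energy, hence a correction of -3.3 kcal/mol. 158 of this class's steps give a median correction of -3.6 kcal/mol; their middle four fifths span -3.9 kcal/mol to -3.1 kcal/mol; the step told here lies inside that range. To estimate a further step of this class, take 3.6 kcal/mol off its electronic barrier and expect to be within 0.5 kcal/mol, as for at least four in five counted steps. Tried on this step: 17.2 kcal/mol with 3.6 kcal/mol taken off comes to 13.6 kcal/mol; the calculation gives 13.9 kcal/mol: 0.3 kcal/mol off, inside the margin. With the geometries unchanged, a better level, ωB97M-V/def2-TZVP, gives this step an electronic barrier of 24.9 kcal/mol.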